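I start from the drawing: `CC(=O)/[CH:7]=[S+:4]/[O-:6].C[C:1](C)=[CH:3]CC#N>>CC(=O)[C@H:7]1[S:4][O:6][C:1](C)(C)[C@H:3]1CC#N`. C7 carries a hydrogen and a carbonyl group that ends in a methyl group. It is double-bonded to S4, which bears the positive charge, and the negative charge sits on O6. On the alkene, C1 holds two methyl groups, and C3 holds a hydrogen and the cyanomethyl group. C7-C3 and O6-C1 are the new bonds, so a five-membered ring closes. The step drawn here, read from left to right, is a 1,3-dipolar cycloaddition of a sulfine (a thiocarbonyl oxide) to an alkene. This sulfine has two forms, and this step starts from the one with the larger group on carbon across from the oxygen; its barrier and reaction energy count from that form alone.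

How high is the barrier of this step? In which energy do I quote it, and from which starting point do I count it?

I fix my terms here: the setting, unless another is named: electronic energy, ωB97M-V/def2-TZVP//B3LYP-D3(BJ)/def2-SVP, the gas phase, with a barrier measured from the separated molecules. For this saddle point the calculation finds a barrier of 15.0 kcal/mol in electronic energy above the separated molecules at ωB97M-V/def2-TZVP//B3LYP-D3(BJ)/def2-SVP in the gas phase. That settles the bare electronic energy. I move on to the zero-point term. Now I have a barrier of 16.3 kcal/mol in electronic energy with zero-point energy above the separated molecules at ωB97M-V/def2-TZVP//B3LYP-D3(BJ)/def2-SVP in the gas phase. The enthalpy of activation is the heat content of the transition state minus that of the starting molecules, with thermal motion included. For this step I write down a barrier of 15.6 kcal/mol in enthalpy above the separated molecules at ωB97M-V/def2-TZVP//B3LYP-D3(BJ)/def2-SVP in the gas phase.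

The harmonic treatment gives a barrier of 30.7 kcal/mol in free energy (harmonic, 1 atm) above the separated molecules at ωB97M-V/def2-TZVP//B3LYP-D3(BJ)/def2-SVP in the gas phase. The low modes are my next concern. I note a barrier of 30.9 kcal/mol in free energy (low modes after Grimme, 1 atm) above the separated molecules at ωB97M-V/def2-TZVP//B3LYP-D3(BJ)/def2-SVP in the gas phase. Now I change the standard state. The harmonic treatment comes to a barrier of 28.8 kcal/mol in free energy (harmonic, 1 M) above the separated molecules at ωB97M-V/def2-TZVP//B3LYP-D3(BJ)/def2-SVP in the gas phase. The low-mode treatment comes to a barrier of 29.0 kcal/mol in free energy (low modes after Grimme, 1 M) above the separated molecules at ωB97M-V/def2-TZVP//B3LYP-D3(BJ)/def2-SVP in the gas phase.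

So far I have counted from the separated molecules. The two partners also form a complex, and that is a second starting point. From that complex the calculation has a barrier of 24.7 kcal/mol in electronic energy above the complex of the two partners at ωB97M-V/def2-TZVP//B3LYP-D3(BJ)/def2-SVP in the gas phase. Same zero, free energy: I note a barrier of 27.0 kcal/mol in free energy (harmonic, 1 atm) above the complex of the two partners at ωB97M-V/def2-TZVP//B3LYP-D3(BJ)/def2-SVP in the gas phase. As for the gap between the two zeros, counted from the complex of the two partners the barrier in electronic energy at B3LYP-D3(BJ)/def2-SVP in the gas phase is 13.4 kcal/mol higher than counted from the separated molecules. One caution: in a basis of this size each partner borrows the other's basis functions once the two are close, which lowers the complex and the transition state by a few kcal/mol against the separated molecules (basis-set superposition).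

The step ends with a -28.3 kcal/mol reaction energy in electronic energy between the minima at the two ends of the path at B3LYP-D3(BJ)/def2-SVP in the gas phase. The path shows a -26.5 kcal/mol reaction energy in electronic energy between the minima at the two ends of the path at ωB97M-V/def2-TZVP//B3LYP-D3(BJ)/def2-SVP in the gas phase.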